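The bonds that have to be made and broken are read from the drawn reaction, `CCC[C-:6]([C:8](C)=[CH2:2])[N+:5](C)=[CH2:3]>>CCC[C:6]1=[C:8](C)[CH2:2][CH2:3][N:5]1C`. As drawn, from left to right, this step is a 1,5-electrocyclisation of a C-vinyl azomethine ylide. One bond forms, C3-C2, and it joins the two methylene ends of the reactant; no bond breaks. C8-C2 drops to a single bond, N5-C3 drops to a single bond, and C6-C8 rises to a double bond. The reactant is an open chain in the atom sequence C2, C8, C6, N5, C3, with a formal negative charge on C6 and a formal positive charge on N5. C6 bears a propyl chain, C8 bears a methyl group, and N5 bears a methyl group as well. C2 and C3 each carry two hydrogens and no other substituent. The product carries no formal charge, and it is a five-membered ring containing one nitrogen, N5, which has three single bonds in that structure. Each barrier stands above the reactant at its lowest located minimum; nothing was optimised in a solvent model: the gas-phase geometries are kept, and the energy in such a model is computed on them as they are; the barriers told here are electronic energies, all at B3LYP-D3(BJ)/def2-SVP. The barrier of this step is 7.8 kcal/mol in a conductor-like polarizable continuum model of acetonitrile, 7.4 kcal/mol in the SMD (solvation model based on density) continuum model of acetonitrile, and the shift is -0.4 kcal/mol. Across the 169 steps counted in this class, this change of model moves the barrier by -0.5 kcal/mol in the median; -0.6 kcal/mol to -0.3 kcal/mol covers eight of ten steps; this step is one of the counted; it lies within that span. When a further step of the class is taken up, the barrier in the conductor-like model of acetonitrile less 0.5 kcal/mol serves as the estimate of the one in the SMD model of acetonitrile; the margin on that is 0.2 kcal/mol, the farthest that the span runs from its median; that margin is on the change of model alone. On the present step 7.8 kcal/mol less 0.5 kcal/mol comes out at 7.3 kcal/mol; the calculation in the SMD model of acetonitrile gives 7.4 kcal/mol, and that leaves 0.1 kcal/mol, inside the margin; had nothing been taken off, 0.4 kcal/mol would lie between the two.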